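Let us put the step on the board: `C[C:7]1=[CH:1][C:5](=O)[C@:3]1(C)C1OCCO1>>C/[C:7]([CH:1]=[C:5]=O)=[C:3](\C)C1OCCO1`.

The forecaster thought of the carbonyl group straight away. It reasoned that the carbonyl at C5 should give this ring an easier way open than a bare cyclobutene has, with less reorganisation of its bonds.

The step drawn here, read from left to right, is an electrocyclic ring opening of a cyclobutenone to a vinylketene.

Before we go on with that line of thought, let us read the drawing together. The reactant holds a four-membered ring. Going round that ring, C5 bears the carbonyl oxygen, C1 bears the one ring hydrogen, C7 bears a methyl group, and C3 closes the circuit back to C5. C3 has four carbon neighbours: C5, C7, its methyl carbon and the acetal carbon, so it bears no hydrogen. Reading across to the product, the C5-C3 bond breaks, C5-C1 rises to a double bond, C7-C3 rises to a double bond, and C1-C7 drops to a single bond. In the product, C1 sits between C7 and C5, and the chain runs from the double bond at C7 through C1 to the ketene carbon C5 and its oxygen.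

Now back to the forecaster. It expected the product to gain from a ketene conjugated with the new double bond. The forecaster reasoned that opening the four-membered ring should help drive the step. The forecaster argued that the methyl groups and the acetal should favour the transition state somewhat by supporting the developing alkene. The forecaster pictured the acetal rotating outward and slightly easing the breaking of C5-C3, but it mistook the direction: the drawn product has the acetal cis to C1, so the acetal rotates inward. The forecaster judged the ketene to be a somewhat high-energy group, so it reasoned that the step should be close to thermoneutral. From that it concluded that the transition state should sit roughly midway along the path rather than early. The forecaster concluded with three guesses: one figure for the barrier, one figure for the C5-C3 distance at the transition state, and a central transition state. It expected that distance to be the kind a breaking carbon-carbon bond should reach in an opening like this one.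

Let us leave the drawing and go to the calculation, taking the overall shape of the path as our starting point. The path has a single stage.

How far has the breaking bond stretched at the top of that path? The optimised structures have C5-C3 at 1.58 Å at the reactant end of the path and C5-C3 at 2.18 Å at the transition state. The forecast of 2.12 Å for C5-C3 was 0.06 Å too short, which counts as a hit.

What about the distribution of charge and the other bonds of the ring? For the bookkeeping, the charges are IAO charges and the bond orders are of Wiberg's kind, in the IAO basis, at B3LYP-D3(BJ)/def2-SVP. On the carbonyl carbon we find C5 with a charge of 0.37 e at the reactant end of the path and C5 with a charge of 0.41 e at the transition state. For the other atom of the breaking bond, we have C3 with a charge of -0.03 e at the reactant end of the path and C3 with a charge of -0.11 e at the transition state.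

How far have the four bonds come at the saddle point? Around the ring we read C5-C3 with a bond order of 0.36 and C5-C1 with a bond order of 1.37. The remaining pair stands with C7-C3 with a bond order of 1.32 and C1-C7 with a bond order of 1.36. C5-C3 stands at 64% of its change in bond order. As for the position of the saddle point along the path, the blind forecast that the transition state would be central does not hold: the saddle point is late.

That leaves the energies, so let us fix our terms. Unless something else is named, an energy here is an electronic energy at ωB97M-V/def2-TZVP on geometries from B3LYP-D3(BJ)/def2-SVP in the gas phase, and a barrier is counted from the minimum at the reactant end of the path. Comparing the two ends of the path, the calculation returns a reaction energy in electronic energy between the minima at the two ends of the path at ωB97M-V/def2-TZVP//B3LYP-D3(BJ)/def2-SVP in the gas phase that comes to 6.1 kcal/mol. At this level, the step is more uphill than the forecaster's guess of close to thermoneutral.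

What do continuum surroundings do to the climb? We try two of them.

Going from the gas phase to the SMD (solvation model based on density) continuum model of toluene at B3LYP-D3(BJ)/def2-SVP, in electronic energy, moves the barrier, counted from the reactant at its lowest located minimum, by 0.7 kcal/mol, which counts as about the same.

Going from the gas phase to the SMD (solvation model based on density) continuum model of acetonitrile at B3LYP-D3(BJ)/def2-SVP, in electronic energy, moves the barrier, counted from the reactant at its lowest located minimum, by 1.0 kcal/mol, which counts as about the same.

Now, how high is the climb itself, level by level? With the saddle point and the minima on both sides kept as optimised at B3LYP-D3(BJ)/def2-SVP, the barrier in electronic energy above the minimum at the reactant end of the path in the gas phase comes to 29.0 kcal/mol at B3LYP-D3(BJ)/def2-SVP, 30.6 kcal/mol at B3LYP/6-31G(d), 31.4 kcal/mol at M06-2X/def2-TZVP, 33.7 kcal/mol at ωB97X-D/6-311+G(d,p) and 32.6 kcal/mol at ωB97M-V/def2-TZVP. The blind forecast of 30.0 kcal/mol for the barrier in electronic energy above the minimum at the reactant end of the path at ωB97M-V/def2-TZVP//B3LYP-D3(BJ)/def2-SVP in the gas phase was 2.6 kcal/mol too low.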